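Notes to self on one step, working outward from the drawing. The alkyne `FC(F)(F)[C:2]#[CH:5]` has two reacting carbons. C2 is the inner one: it is bonded to C5 and to the carbon of the trifluoromethyl group, and it carries no hydrogen. C5 is the terminal one and carries the single hydrogen of the triple bond. The other partner, `C[B:9](C)[Br:8]`, has three groups on B9: two methyl groups and Br8. Nothing else sits on that boron.

The step as drawn: `FC(F)(F)[C:2]#[CH:5].C[B:9](C)[Br:8]>>C[B:9](C)/[C:2](C(F)(F)F)=[CH:5]\[Br:8]`.

The step drawn here, read from left to right, is a haloboration of an alkyne, boron and the halogen adding to one side over four centres.

Reading the two sides against each other, two bonds form and one breaks. C2-B9 is a new bond, C5-Br8 is a new bond, and B9-Br8 breaks. C2-C5 is drawn triple on the left and double on the right. Bromine is the one group that changes its neighbour: it starts on B9 and is drawn on C5 on the right. Each methyl group stays on B9, the trifluoromethyl group stays on C2, and the hydrogen stays on C5. So on the right, boron with its two methyl groups stands on the carbon that bears the trifluoromethyl group, and bromine stands on the carbon that keeps the hydrogen. The right side is one molecule, made from both partners, with no fragment left over.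

Bookkeeping for what comes: unless something else is named, an energy here is an electronic energy at B3LYP-D3(BJ)/def2-SVP in the gas phase and a barrier is counted from the complex of the two partners. Likewise, charges are IAO charges and bond orders are Wiberg bond orders in the IAO basis.

Now along the path. On the climb, look at C2 and B9, then at C5 and Br8. Once 25% of the stretch of the path in which the bonds change lies behind, the electronic energy at B3LYP-D3(BJ)/def2-SVP in the gas phase has come to 18.0 kcal/mol above the complex of the two partners; C2-B9 measures 1.94 Å (bond order 0.37), C5-Br8 measures 2.72 Å (0.11), B9-Br8 measures 2.10 Å (0.83).

Where does the transition state lie? The transition state is reached at 29% of the stretch of the path in which the bonds change.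

How high is it? For the climb the calculation finds a barrier of 18.4 kcal/mol in electronic energy above the complex of the two partners at B3LYP-D3(BJ)/def2-SVP in the gas phase. Right beside it comes a barrier of 19.6 kcal/mol in electronic energy above the complex of the two partners at ωB97M-V/def2-TZVP//B3LYP-D3(BJ)/def2-SVP in the gas phase.

How far have the three bonds that form and break come at that saddle point, in bond order? The three forming and breaking bonds have made 34% of their change in bond order at the transition state, on average: by that measure (under 40% early, over 60% late) it is early; where it lies on the way, in per cent of the stretch, is another measure.

And which of the two new bonds has come further there? At the transition state, C5-Br8 is less advanced than C2-B9.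

Along the path the bonds change in one stage.

On the descent, look at Br8, with its bonds to C5 and B9. Once 75% of the stretch of the path in which the bonds change lies behind, the electronic energy at B3LYP-D3(BJ)/def2-SVP in the gas phase has come to 7.9 kcal/mol below the complex of the two partners; C2-B9 measures 1.59 Å (bond order 0.89), C5-Br8 measures 2.00 Å (0.96), B9-Br8 measures 2.63 Å (0.21).

From the point at 75% of that stretch the energy has 12.5 kcal/mol yet to fall to the minimum at the product end of the path.

The whole step carries a reaction energy of -20.4 kcal/mol in electronic energy between the minima at the two ends of the path at B3LYP-D3(BJ)/def2-SVP in the gas phase.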